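A: The forecaster's first thought on seeing `C=C(N)[N+:4](N)([O-:8])[CH2:1]C` was that the ethyl carbon C1 would have to ride across from N4 to its neighbour O8. As drawn, N4 carries a formal positive charge and O8 a formal negative one, and in `C=C(N)[N:4](N)[O:8][CH2:1]C` both are gone. C1-N4 breaks and C1-O8 forms.

B: What did it make of the way across?

A: The forecaster pictured a three-centre bridge, with C1 expected to be partly bonded to both N4 and O8 through one lobe. It reasoned that such a shift of a saturated carbon would be electronically unfavourable. The forecaster argued that neither the vinyl nor the amino group on N4 could conjugate into the bridge. It thought that a primary alkyl carbon would offer no stabilisation of cationic or radical character, so the barrier should be high.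

B: And the geometry?

A: The forecaster reasoned that the short bond between N4 and O8 would force a tight bridge, so C1 should stand roughly equidistant from the two atoms. It expected a central transition state, since the forecaster judged that the bridge would demand much breaking of the old bond.

B: Then the calculation. Where do the two bonds begin and end?

A: The optimised minima have a C1-N4 distance of 1.53 Å at the reactant end of the path and a C1-O8 distance of 1.42 Å at the product end of the path. At the saddle point the new bond comes first to mind, with a C1-O8 distance of 1.96 Å at the transition state.

B: On that distance, the forecast of 2.00 Å for C1-O8 is 0.04 Å longer than the calculated value and counts as a hit. What about the bond to nitrogen?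

A: There the structure shows a C1-N4 distance of 1.89 Å. The forecast of 2.05 Å for C1-N4 is 0.16 Å longer than the calculated value.

B: Is it one saddle point and one motion?

A: It has a single imaginary frequency of 776i cm-1, and the path has a single stage. Within that mode, C1-O8 makes up 51% of the stretching of the two forming and breaking bonds in the imaginary mode.

B: How far have the bonds come? Say what you count by.

A: A convention: by bond order is meant the Wiberg bond order in the IAO basis, by charge the IAO charge, at B3LYP-D3(BJ)/def2-SVP. In those terms, C1-O8 stands at 33% of its change in bond order at the transition state, and C1-N4 stands at 53% of its change in bond order. For the pair, the two forming and breaking bonds have made 43% of their change in bond order on average.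

B: As to where the saddle point lies on the path, the blind forecast that the transition state would be central holds: the transition state is central. Do the charges move?

A: N4 goes from a charge of 0.35 e on N4 at the reactant end of the path to a charge of 0.13 e on N4 at the transition state. O8 goes from a charge of -0.68 e on O8 at the reactant end of the path to a charge of -0.61 e on O8 at the transition state.

B: Now the energies. State the convention.

A: For all of them, the level is ωB97M-V/def2-TZVP//B3LYP-D3(BJ)/def2-SVP in the gas phase and the energies are given in electronic energy, unless something else is named; a barrier is counted from the minimum at the reactant end of the path. Across the step the calculation finds a reaction energy of -11.6 kcal/mol in electronic energy between the minima at the two ends of the path at ωB97M-V/def2-TZVP//B3LYP-D3(BJ)/def2-SVP in the gas phase.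

B: How high is the climb?

A: Two other functionals can be heard first. One yields a barrier in electronic energy above the minimum at the reactant end of the path at B3LYP-D3(BJ)/def2-SVP in the gas phase that comes to 57.0 kcal/mol. Another yields a barrier in electronic energy above the minimum at the reactant end of the path at M06-2X/def2-TZVP//B3LYP-D3(BJ)/def2-SVP in the gas phase that comes to 61.9 kcal/mol. The reference value is a barrier in electronic energy above the minimum at the reactant end of the path at ωB97M-V/def2-TZVP//B3LYP-D3(BJ)/def2-SVP in the gas phase that comes to 59.3 kcal/mol.

B: For the height, the blind forecast of 39.0 kcal/mol for the barrier in electronic energy above the minimum at the reactant end of the path at ωB97M-V/def2-TZVP//B3LYP-D3(BJ)/def2-SVP in the gas phase lies 20.3 kcal/mol under the calculated value.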